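Exam question: in the step `CC(=O)[N-:4][N+:2](C)=[CH2:9].CCO[C:5]#[CH:6]>>CCO[C:5]1=[CH:6][N:4](C(C)=O)[N:2](C)[CH2:9]1`, which bonds have to be made, which lose bond order, what stands at the reacting atoms, and how high is the barrier? The step drawn here, read from left to right, is a 1,3-dipolar cycloaddition of an azomethine imine to an alkyne. The bonds to be made are C9-C5 and N4-C6: two bonds form, one at each end of the three-atom unit C9, N2, N4. No bond breaks in this step: C9-N2 drops to a single bond and C5-C6 drops to a double bond. The azomethine imine `CC(=O)[N-:4][N+:2](C)=[CH2:9]` brings three reacting atoms in a row. C9 is a methylene end with two hydrogens, doubly bonded to N2. N2 carries a methyl group and the formal positive charge, and it is singly bonded to N4. N4 carries the formal negative charge and an acetyl group, attached through the carbonyl carbon; none of the acetyl bonds changes. The alkyne `CCO[C:5]#[CH:6]` brings two reacting atoms, joined by a triple bond. C5 carries an ethoxy group through its oxygen, and C6 is the terminal carbon with one hydrogen. The drawn product fixes the pairing: the methylene carbon C9 joins C5, the carbon with the ethoxy group, and N4 joins C6, the carbon with the hydrogen. The product `CCO[C:5]1=[CH:6][N:4](C(C)=O)[N:2](C)[CH2:9]1` holds a new five-membered ring with a ring double bond between C5 and C6 and no formal charges left: C5 bears the ethoxy group, C6 its hydrogen, N4 the acetyl group, N2 the methyl group, and C9 is a ring methylene. Gas phase, electronic energies, barriers from the separated molecules; the geometries come from B3LYP-D3(BJ)/def2-SVP. At M06-2X/def2-TZVP this step's barrier is 14.1 kcal/mol, at ωB97M-V/def2-TZVP 13.3 kcal/mol: a move by -0.8 kcal/mol. That move has a median of -0.8 kcal/mol in its class (53 steps computed alike) and runs from -1.3 kcal/mol to -0.4 kcal/mol in eight of ten: this step lies inside that span. For a next step of this class computed alike: add the class's median to the barrier at M06-2X/def2-TZVP and allow for 0.5 kcal/mol: so near the sum came to the barrier at ωB97M-V/def2-TZVP in eight of ten or more of these steps. Tried on this step: 13.3 kcal/mol expected, 13.3 kcal/mol found at ωB97M-V/def2-TZVP: off by 0.0 kcal/mol, inside the allowance.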